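`[CH2:6]=[N+:1]=[N-:2].CS/[CH:8]=[CH:9]/C`

The ring at the saddle point has five reacting atoms, C6, N1, N2, C8 and C9, and the step that builds it is `[CH2:6]=[N+:1]=[N-:2].CS/[CH:8]=[CH:9]/C>>CS[C@@H:8]1[N:2]=[N:1][CH2:6][C@H:9]1C`. Read the left side atom by atom, slowly, since the labels are easy to mix up later. In `[CH2:6]=[N+:1]=[N-:2]` the chain runs C6, N1, N2: C6 is a methylene end with two hydrogens, N1 in the middle carries the formal plus charge, and N2 at the far end carries the formal minus charge. In `C/[CH:9]=[CH:8]/SC` a double bond joins C8 and C9. C8 bears the methylthio group and one hydrogen; C9 bears the methyl group and one hydrogen.

Now the right side. The product `CS[C@@H:8]1[N:2]=[N:1][CH2:6][C@H:9]1C` is a ring of five atoms as drawn, and it carries no formal charge. Walk round it: C8, N2, N1, C6, C9, back to C8. So each end of the three-atom chain has picked up one carbon of the double bond: N2 ends up bonded to the carbon with the sulfur, C6 to the carbon with the methyl group. Two bonds form, C6-C9 and N2-C8. C6-N1 drops to a single bond, and C9-C8 drops to a single bond. N1-N2 is drawn as a double bond on both sides of the arrow. No hydrogen moves: C6 keeps its two, and C8 and C9 keep one each. The methylthio and methyl groups stay where they are, and no atom leaves, so both reactants end up whole in the one product. C8 and C9 are drawn as stereocentres in the product.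

All of that passes through one saddle point. What does it cost to get there?

Energies are electronic, at B3LYP-D3(BJ)/def2-SVP; the barrier is counted from the complex of the two partners; each number in a solvent rests on single points at the gas-phase geometries and is set against the gas phase; 0.5 kcal/mol or less counts as about the same. For this step the calculation gives a barrier of 19.1 kcal/mol in the gas phase. The atoms to keep an eye on are the chain ends C6 and N2 and the alkene carbons C8 and C9. In acetonitrile the conductor-like model lowers the barrier by 0.2 kcal/mol and SMD lowers it by 0.9 kcal/mol: the first counts as about the same as in the gas phase. In toluene the conductor-like model lowers the barrier by 0.1 kcal/mol and SMD lowers it by 0.7 kcal/mol: the first counts as about the same as in the gas phase. In the conductor-like model the barrier comes out about the same in acetonitrile and in toluene: 0.1 kcal/mol apart. The charges are IAO charges. The labelled atoms are C6, N1 and N2 of `[CH2:6]=[N+:1]=[N-:2]` and C8 and C9 of `C/[CH:9]=[CH:8]/SC`: at them C6-C9 forms, N2-C8 forms, C6-N1 drops to a single bond, C9-C8 drops to a single bond, and N1-N2 is the bond between the two nitrogens. The labelled atoms bear 0.26 e less charge, whatever its sign, at the transition state than at the reactant end of the path. Of every 100 steps computed alike whose labelled atoms bear over 0.10 e less charge, signs aside, at the transition state, acetonitrile in the conductor-like model lowers the barrier in 31, leaves it about the same in 36 and raises it in 33: this step is one of the 36 with about the same barrier; in SMD acetonitrile lowers this step's barrier.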